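The methoxycarbonyl member: `COC(=O)c1cs[c:4]([N:9]=[N+:1]=[N-:3])[n:8]1>>COC(=O)c1cs[c:4]2[n:9][n:1][n:3][n:8]12`

The trifluoromethyl member: `FC(F)(F)c1cs[c:4]([N:9]=[N+:1]=[N-:3])[n:8]1>>FC(F)(F)c1cs[c:4]2[n:9][n:1][n:3][n:8]12`

The pair shown is made of two reactions of a single class: each time, from left to right as drawn, an azide-tetrazole ring closure.

Both reactions share one core: a thiazole ring in which the carbon C4 stands between sulfur and the ring nitrogen N8. On the left-hand side of each, C4 carries the azide chain, with N9 bonded to C4, N1 in the middle and N3 at the open end. A plus charge is drawn on N1 and a minus charge on N3. The right-hand side of each has two fused five-membered rings and no formal charges. The thiazole ring is one of them, and the tetrazole ring is the other, made up of C4, N9, N1, N3 and N8. The new bond is N8-N3, and it closes the tetrazole ring. No bond breaks. As drawn, C4-N9 rises to a double bond, and C4-N8 and N9-N1 each drop to a single bond. The one group that is changed stands on the ring carbon bonded to N8: a methoxycarbonyl group in the methoxycarbonyl member, a trifluoromethyl group in the trifluoromethyl member. On both sides of each reaction, that ring carbon is next to N8, the atom that takes up the new bond, and the group itself is attached to no atom whose bonds change.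

Gas phase and electronic energy are common to the four reaction energies; both reaction energies are defined alike: the difference between the reactant and the product, each at its lowest located minimum, with the left-hand side subtracted; the four numbers rest on the structures optimised at B3LYP-D3(BJ)/def2-SVP; two reaction energies within 1.0 kcal/mol of each other are too close to call; otherwise the more negative one is named as the lower.

At B3LYP-D3(BJ)/def2-SVP the reaction energy of the methoxycarbonyl member is 8.0 kcal/mol and that of the trifluoromethyl member 10.6 kcal/mol; the difference comes to 2.6 kcal/mol, and the lower value belongs to the methoxycarbonyl member.

At B3LYP-D3(BJ)/def2-TZVP the methoxycarbonyl member shows a reaction energy of 8.1 kcal/mol, the trifluoromethyl member one of 10.8 kcal/mol: the methoxycarbonyl member is lower in reaction energy by 2.7 kcal/mol.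

Subtracting the methoxycarbonyl member's reaction energy from the trifluoromethyl member's gives the energy of a formal exchange: the trifluoromethyl member's reaction forwards, the methoxycarbonyl member's backwards.

The shifts from B3LYP-D3(BJ)/def2-SVP to B3LYP-D3(BJ)/def2-TZVP are +0.1 kcal/mol (the methoxycarbonyl member) and +0.2 kcal/mol (the trifluoromethyl member); with its sign, the difference is +2.6 kcal/mol before and +2.7 kcal/mol after the change, 0.1 kcal/mol apart.

From 391 reactions of this class 447 pairs were formed and counted: the median shift of a reaction energy is 0.1 kcal/mol in size, the median change of a difference 0.1 kcal/mol; eight in ten differences change by 0.3 kcal/mol or less; for the 162 pairs that can be ranked at B3LYP-D3(BJ)/def2-SVP, the ranking at B3LYP-D3(BJ)/def2-TZVP is the same in 153, reversed in none and too close to call in 9; this pair was itself counted for the class.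

If a further pair from the class is to be judged, take the difference at B3LYP-D3(BJ)/def2-TZVP to be its value at B3LYP-D3(BJ)/def2-SVP: within 0.3 kcal/mol of that value eight times out of ten; the lower member stays the lower in 153 of 162 pairs that can be ranked; for a single reaction energy the median shift, 0.1 kcal/mol, is not above the 0.1 kcal/mol by which a difference changes; what is measured is the change of level, not the error of either level.

This pair's own difference changes by 0.1 kcal/mol between the two settings, within the rule's 0.3 kcal/mol; the methoxycarbonyl member stays the lower member, at B3LYP-D3(BJ)/def2-SVP and at B3LYP-D3(BJ)/def2-TZVP.

How often such an estimate holds was counted on some computed cases of the class; for further cases it may hold less often.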